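Which bonds have to break, and which others change, when `COC(=O)C[c:8]1[n:7][n:6](C)[c:5](=O)[o:3]1>>COC(=O)C[C:8]#[N+:7][N-:6]C.O=[C:5]=[O:3]` is read from left to right?

The step drawn here, read from left to right, is a loss of carbon dioxide from a 1,3,4-oxadiazol-2(3H)-one to a nitrile imine.

Two bonds have to break: C8-O3 and N6-C5. Two atoms that are unbonded in the reactant stay unbonded in the products, so the remaining changes lie in bonds already present. To place those changes, start with the reactant. It holds one five-membered ring, built from two carbons, two nitrogens and one oxygen. Going round it by label, C8 is double-bonded to N7, N7 is bonded to N6, N6 is bonded to C5, C5 is bonded to O3, and O3 closes the ring at C8.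

Now look at what each ring atom carries. C8 bears a methylene group, and that methylene is joined to the carbonyl carbon of a methyl ester group. N6 bears a methyl group. C5 bears a carbonyl oxygen outside the ring, so C5 is bonded to three heteroatoms: N6, O3 and that carbonyl oxygen. N7 and O3 carry no substituent.

Breaking C8-O3 and N6-C5 opens the ring and divides it into two fragments. One fragment holds C5, O3 and the carbonyl oxygen. Here C5-O3 rises to a double bond, and C5 ends up with two double bonds to oxygen and nothing else attached, which is carbon dioxide. The other fragment is an open chain running from the ester through the methylene to C8, N7 and N6. In it, C8-N7 rises to a triple bond, and N7 bears a formal positive charge. N6 bears a formal negative charge beside its methyl group.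

Both barriers count from the reactant at its lowest located minimum, at B3LYP-D3(BJ)/def2-SVP in the gas phase, with geometries and harmonic frequencies of that level; in this class one molecule passes through the saddle point. The energy that vibrations keep at absolute zero, the zero-point energy, differs between starting point and saddle point: that difference is added. The barrier goes from 56.3 kcal/mol in electronic energy to 52.8 kcal/mol with zero-point energy: by -3.5 kcal/mol. 83 reactions of the class are counted: their median correction is -3.3 kcal/mol, and four of five run from -3.6 kcal/mol to -3.0 kcal/mol. What to try on a further reaction of the class: take off 3.3 kcal/mol, allow a margin of 0.3 kcal/mol; at least four cases in five stayed inside that. For this reaction the median correction gives 53.0 kcal/mol, the computed barrier 52.8 kcal/mol: a gap of 0.2 kcal/mol, inside the margin.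

How often such an estimate holds was counted on some computed cases of the class; for further cases it may hold less often.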